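Student: How high is the barrier for closing `C=CC(N)=O` to the four-membered ring `NC1=CCO1`, and what does the saddle point look like?

Tutor: Let us begin with somebody who had to answer this blind. That forecaster could see the two drawn structures, the list of bonds that change, and the level and medium that were asked for. It could see no energy, no length and no bond order. Here is the labelled reaction: `N[C:9](=[O:5])[CH:7]=[CH2:1]>>N[C:9]1=[CH:7][CH2:1][O:5]1`. The drawing tells this much to anyone. C1 is the methylene end of the vinyl group, and O5 is the carbonyl oxygen on C9, the carbon that also bears the amino group. C1-O5 forms and closes the ring. C7-C1 drops to a single bond, C9-C7 rises to a double bond, and C9-O5 drops to a single bond. No bond breaks.

From there the forecaster reasoned about cost. It reasoned that the amino group feeds into the carbonyl group and that the open chain would give up this delocalisation on closing. It thought that the small ring with its inner double bond would be costly to build, and that the new carbon-oxygen bond would repay little of this. The forecaster concluded that the product should lie high above the reactant and that the barrier should be very high. It inferred that a saddle point on so steep a climb should look like the ring, so it expected a late transition state. The forming bond was expected to be some way toward its final length already.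

Now to the calculation, geometry to start with. The reacting atoms form a ring of four atoms at the saddle point, and the path runs in one stage. The optimised saddle point has C1-O5 at 1.91 Å at the transition state; in the closed ring one finds C1-O5 at 1.48 Å at the product end of the path. On that distance, the blind forecast of 2.00 Å for C1-O5 at the transition state was 0.09 Å too long, which counts as a hit.

For the energies a convention is needed: what follows is electronic energy at ωB97M-V/def2-TZVP on geometries from B3LYP-D3(BJ)/def2-SVP in the gas phase wherever nothing else is named, with each barrier counted from the minimum at the reactant end of the path. The closed ring lies at a reaction energy of 37.8 kcal/mol in electronic energy between the minima at the two ends of the path at ωB97M-V/def2-TZVP//B3LYP-D3(BJ)/def2-SVP in the gas phase. The climb to the saddle point comes out as a barrier of 60.0 kcal/mol in electronic energy above the minimum at the reactant end of the path at ωB97M-V/def2-TZVP//B3LYP-D3(BJ)/def2-SVP in the gas phase. The blind forecast of 55.0 kcal/mol for the barrier in electronic energy above the minimum at the reactant end of the path at ωB97M-V/def2-TZVP//B3LYP-D3(BJ)/def2-SVP in the gas phase was 5.0 kcal/mol too low.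

What remains is where along the path the saddle point stands. A word on the measures used: the bond orders are of Wiberg's kind, in the IAO basis and the charges are IAO charges, at B3LYP-D3(BJ)/def2-SVP. The computed structure shows a bond order of 0.55 for C1-O5 at the transition state, and C1-O5 has covered 59% of the way to its product bond order. The other three ring bonds carry a bond order of 1.30 for C7-C1, a bond order of 1.37 for C9-C7 and a bond order of 1.28 for C9-O5. As to the position of the saddle point, the blind forecast that the transition state would be late does not hold: the saddle point is central.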